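Notes to self, azide plus alkyne. Start from the drawing: `C[N:1]=[N+:4]=[N-:8].C[C:2]#[C:6]c1ccccc1Cl>>C[n:1]1[n:4][n:8][c:2](C)[c:6]1-c1ccccc1Cl`. On the azide, N1 carries the methyl group, N4 is the central nitrogen with the formal plus charge, and N8 is the bare end with the formal minus charge. On the alkyne, C2 carries a methyl group and C6 carries a benzene ring with a chlorine on the ring carbon next to the point of attachment. Neither alkyne carbon has a hydrogen. Two bonds form, N1-C6 and N8-C2, and the product has a ring of five atoms. N1 and C6 become neighbours, so the methyl group on nitrogen and the chlorophenyl ring end up on adjacent ring atoms.

As drawn, from left to right, this step is a 1,3-dipolar cycloaddition of an azide to an alkyne.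

What would one expect from the structures alone? The forecaster reasoned that the plain alkyl azide would be neither strongly nucleophilic nor strongly electrophilic at its ends. It expected the methyl group and the aryl ring to give the alkyne no strong activation. It reasoned that bending the linear azide and the linear alkyne toward the cyclic geometry would cost distortion energy, and that this cost should dominate the barrier. For the energy of the whole step, the forecaster reasoned that strong sigma bonds would replace weaker pi bonds. It expected twisting of the aryl ring to give some of the energy back.

Time for the numbers. The level is ωB97M-V/def2-TZVP//B3LYP-D3(BJ)/def2-SVP in the gas phase, the energies are given in electronic energy and a barrier is counted from the separated molecules, unless something else is named. The calculation finds a barrier that comes to 19.6 kcal/mol above the separated molecules, in electronic energy at ωB97M-V/def2-TZVP//B3LYP-D3(BJ)/def2-SVP in the gas phase. Turning to the height of the climb: the blind forecast of 27.0 kcal/mol for the barrier in electronic energy above the separated molecules at ωB97M-V/def2-TZVP//B3LYP-D3(BJ)/def2-SVP in the gas phase turned out 7.4 kcal/mol too high.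

From where is the climb counted? The two partners also form a complex, and from there the saddle point stands at a barrier that comes to 25.3 kcal/mol above the complex of the two partners, in electronic energy at ωB97M-V/def2-TZVP//B3LYP-D3(BJ)/def2-SVP in the gas phase. And how far apart do the two zeros lie at the level used for the geometries? Counted from the complex of the two partners the barrier in electronic energy at B3LYP-D3(BJ)/def2-SVP in the gas phase is 7.9 kcal/mol higher than counted from the separated molecules. One caution: in a basis of this size each partner borrows the other's basis functions once the two are close, which lowers the complex and the transition state by a few kcal/mol against the separated molecules (basis-set superposition).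

Next question: what do other levels make of the same structures? Level after level on the same structures (the saddle point and the minima on both sides, from B3LYP-D3(BJ)/def2-SVP), the barrier in electronic energy above the separated molecules in the gas phase reads 13.7 kcal/mol at B3LYP-D3(BJ)/def2-SVP, 22.7 kcal/mol at M06-2X/def2-TZVP, 19.4 kcal/mol at ωB97X-D/6-311+G(d,p), 17.9 kcal/mol at ωB97X-D/def2-SVP and 19.6 kcal/mol at ωB97M-V/def2-TZVP. Taking the shifts one at a time, with B3LYP-D3(BJ)/def2-SVP as the reference, M06-2X/def2-TZVP//B3LYP-D3(BJ)/def2-SVP gives a barrier, counted from the separated molecules, that is 9.0 kcal/mol higher, in electronic energy in the gas phase. Likewise, with B3LYP-D3(BJ)/def2-SVP as the reference, ωB97X-D/6-311+G(d,p)//B3LYP-D3(BJ)/def2-SVP gives a barrier, counted from the separated molecules, that is 5.7 kcal/mol higher, in electronic energy in the gas phase. The last of the three: with B3LYP-D3(BJ)/def2-SVP as the reference, ωB97X-D/def2-SVP//B3LYP-D3(BJ)/def2-SVP gives a barrier, counted from the separated molecules, that is 4.2 kcal/mol higher, in electronic energy in the gas phase.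

Now where the step leads. The step ends with a -73.8 kcal/mol reaction energy between the separate, relaxed molecules of the two sides, in electronic energy at ωB97M-V/def2-TZVP//B3LYP-D3(BJ)/def2-SVP in the gas phase. The blind forecast of -55.0 kcal/mol for the reaction energy in electronic energy between the separate, relaxed molecules of the two sides at ωB97M-V/def2-TZVP//B3LYP-D3(BJ)/def2-SVP in the gas phase turned out 18.8 kcal/mol too high. The path has a -68.1 kcal/mol reaction energy between the minima at the two ends of the path, in electronic energy at ωB97M-V/def2-TZVP//B3LYP-D3(BJ)/def2-SVP in the gas phase. The calculation also has a -64.6 kcal/mol reaction energy between the minima at the two ends of the path, in electronic energy at B3LYP-D3(BJ)/def2-SVP in the gas phase.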